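Begin with the drawing: `c1c[cH:1][c:4]2c(c1)c[cH:6][n:9]2-[c:8]1[n:5]cnc2ccc(-c3ccc4[nH]ccc4c3)[cH:2][c:7]21`. Start at the far end, at the indole whose ring nitrogen still carries its hydrogen. Its benzene ring is joined by a single bond to the benzene ring of a quinazoline. Walk across that benzene ring, past the carbon bearing H2, to the fusion carbon C7, and step into the pyrimidine ring at C8. C8 carries the other indole, attached through its ring nitrogen N9, and the single bond N9-C8 is the part that moves. What happens here is the passage of two joined aromatic rings through a common plane. Turning about this bond swings the indole across the face of the quinazoline. The source of the geometries and energies is OrbMol v2, a neural network potential. Now look at the atoms flanking the bond. Next to the axis, C7 belongs to a fused ring, N5 is bare, C4 belongs to a fused ring and C6 bears a hydrogen. H1 sits on the benzene ring of the indole, on the carbon beside C4, and H6 sits on C6.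

The drawing leaves several things open. Which atoms meet at the top? How far do the ring planes turn on the way? How tight do the contacts on each edge become? Does the angle at C8 open, and does the bond itself change? How large is the barrier, and is the finish level with the outset?

At the top C4 faces N5 and C6 faces C7. The angle between the two ring planes goes from about 40° at the outset to 3° at the top and to about 40° at the finish. At the top the dihedral angle C4-N9-C8-C7 comes to 177°. On the edge where C4 faces N5, the closest contact at the top is H1···N5 at 2.23 Å. Where C6 passes C7, H6···H2 closes to 1.61 Å at the top. The potential approximates ωB97M-V with def2-TZVPD. The angle N9-C8-C7 reads 127° at the top, against 121° at the outset and 121° at the finish. N9-C8 keeps the value 1.40 Å from start to end.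

Counting starts at the first minimum, in gas-phase electronic energy. The passage costs a 7.1 kcal/mol barrier. The barrier rests on one starting conformer. The end lies at 0.1 kcal/mol against the start, which counts as level. A second flat form, C4 beside C7, was left out.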